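Which bonds have to be made and broken, named by their atom labels, in `c1ccc([N+:2](=[NH:6])[NH-:1])cc1.[CH2:3]=[CH2:5]>>c1ccc([N:2]2[NH:6][CH2:3][CH2:5][NH:1]2)cc1`? The step drawn here, read from left to right, is a 1,3-dipolar cycloaddition of an azimine to an alkene. N6-C3 and N1-C5 are the two bonds to make, and both are new on the product side. No bond breaks outright. C3-C5 drops to a single bond, and N6-N2 drops to a single bond. On the left stand two molecules. The azimine is an open chain of three nitrogens, N6, N2 and N1, with a phenyl ring on the middle atom N2. As drawn, N2 carries a formal positive charge and has a double bond to N6, while N1 carries a formal negative charge and has a single bond to N2. N6 and N1 each bear one hydrogen. The second molecule is ethene, whose C3 and C5 each bear two hydrogens and no other group. On the right stands one molecule, a saturated ring of five atoms in the sequence N2, N6, C3, C5, N1, closed by the bond from N1 back to N2. All three of its nitrogens are neutral as drawn: N2 is bonded to N6, N1 and the phenyl ring, and N6 and N1 are each bonded to one hydrogen and one carbon besides N2. C3 and C5 are methylene groups of the ring. The energies are electronic, in the gas phase; each reaction energy is taken between the separate, relaxed molecules of the two sides; the geometries come from B3LYP-D3(BJ)/def2-SVP and stay the same at both levels. At B3LYP-D3(BJ)/def2-SVP this step's reaction energy is -38.8 kcal/mol; at B3LYP-D3(BJ)/def2-TZVP it is -31.4 kcal/mol: the reaction energy shifts by +7.4 kcal/mol. In this class, with 232 steps counted, shifts run from +8.5 kcal/mol to +11.5 kcal/mol in eight cases of ten, with a median of +10.0 kcal/mol; this step, one of those counted, lies under that span. As to a further step of the class, add 10.0 kcal/mol to its reaction energy at B3LYP-D3(BJ)/def2-SVP to estimate the one at B3LYP-D3(BJ)/def2-TZVP, usually to within 1.5 kcal/mol (how far the span above reaches from its median); what the margin covers is the shift's spread among the counted steps, not the error of either level. For this step the rule yields -38.8 kcal/mol plus 10.0 kcal/mol, that is -28.8 kcal/mol; the calculation at B3LYP-D3(BJ)/def2-TZVP has -31.4 kcal/mol, a gap of 2.6 kcal/mol, outside the margin.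

How often such an estimate holds was counted on some computed cases of the class; for further cases it may hold less often.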